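All right, let us look at what is on the board: `COC(=O)[C:5](C)=[N+:9]=[N-:7].COC[C:1]#[N:3]>>COC[C:1]1=[N:3][N:7]=[N:9][C@:5]1(C)C(=O)OC`. On the left, C5 carries a methyl group and an ester group, and it is bonded to N9, which in turn is bonded to the terminal N7. In the second reactant, C1 carries a methylene group that bears a methoxy group, and C1 is joined to N3 by a triple bond.

As drawn, from left to right, this step is a 1,3-dipolar cycloaddition of a diazo compound to a cyano group.

Two bonds form, C5-C1 and N7-N3. The product ring holds five atoms, C1, N3, N7, N9 and C5, with the methyl and ester groups both still on C5. C5-N9 drops to a single bond. C1-N3 is drawn triple on the left and double on the right.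

One saddle point connects the two sides, and now we want its height. Which number do we call the barrier? Which kind of energy do we quote, and where do we start counting?

Let us fix a convention: what follows is electronic energy at ωB97M-V/def2-TZVP on geometries from B3LYP-D3(BJ)/def2-SVP in the gas phase, with each barrier counted from the separated molecules, wherever nothing else is named. For our saddle point the calculation finds a 22.5 kcal/mol barrier in electronic energy above the separated molecules at ωB97M-V/def2-TZVP//B3LYP-D3(BJ)/def2-SVP in the gas phase.

Now we walk along the kinds of energy. Zero-point energy is the next rung, and there we have a 23.6 kcal/mol barrier in electronic energy with zero-point energy above the separated molecules at ωB97M-V/def2-TZVP//B3LYP-D3(BJ)/def2-SVP in the gas phase. Enthalpy comes next, with a 22.9 kcal/mol barrier in enthalpy above the separated molecules at ωB97M-V/def2-TZVP//B3LYP-D3(BJ)/def2-SVP in the gas phase. Free energy then stands as a 37.1 kcal/mol barrier in free energy (harmonic, 1 atm) above the separated molecules at ωB97M-V/def2-TZVP//B3LYP-D3(BJ)/def2-SVP in the gas phase. A different treatment of the low modes brings us to a 37.7 kcal/mol barrier in free energy (low modes after Grimme, 1 atm) above the separated molecules at ωB97M-V/def2-TZVP//B3LYP-D3(BJ)/def2-SVP in the gas phase.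

A standard state is the reference at which each species is taken to stand when its free energy is quoted, and for dissolved species that reference is a fixed concentration. With the concentration reference we reach a 35.8 kcal/mol barrier in free energy (low modes after Grimme, 1 M) above the separated molecules at ωB97M-V/def2-TZVP//B3LYP-D3(BJ)/def2-SVP in the gas phase. The harmonic treatment at that reference stands at a 35.2 kcal/mol barrier in free energy (harmonic, 1 M) above the separated molecules at ωB97M-V/def2-TZVP//B3LYP-D3(BJ)/def2-SVP in the gas phase.

Now for the starting point. The two partners also form a complex, the minimum at the reactant end of the path, and we can count from there. That count gives a 29.5 kcal/mol barrier in electronic energy above the complex of the two partners at ωB97M-V/def2-TZVP//B3LYP-D3(BJ)/def2-SVP in the gas phase. In free energy the count from the complex comes to a 31.5 kcal/mol barrier in free energy (low modes after Grimme, 1 M) above the complex of the two partners at ωB97M-V/def2-TZVP//B3LYP-D3(BJ)/def2-SVP in the gas phase.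

How far apart do the two zeros lie? Counted from the complex of the two partners the barrier in electronic energy at B3LYP-D3(BJ)/def2-SVP in the gas phase is 10.1 kcal/mol higher than counted from the separated molecules. The depth of the complex is no sharp number here: in a double-zeta basis close partners borrow each other's basis functions, and that lowers both the complex and the transition state by a few kcal/mol against the separated molecules.

Where does the step lead? We find a reaction energy that comes to 6.6 kcal/mol in electronic energy between the minima at the two ends of the path at B3LYP-D3(BJ)/def2-SVP in the gas phase. The step shows a reaction energy that comes to -0.4 kcal/mol in electronic energy between the minima at the two ends of the path at ωB97M-V/def2-TZVP//B3LYP-D3(BJ)/def2-SVP in the gas phase.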